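In `[CH:5]#[N+:2][S-:1].COC(=O)O[CH:6]=[C:8](C)C>>COC(=O)O[C@H:6]1[S:1][N:2]=[CH:5][C:8]1(C)C`, C6 bears a hydrogen and the oxygen of a carbonate group, and C8 bears two methyl groups. In the other molecule, C5 bears a hydrogen, S1 carries the formal negative charge, and N2 carries the formal positive charge between them.

As drawn, from left to right, this step is a 1,3-dipolar cycloaddition of a nitrile sulfide to an alkene.

Which bonds change? S1-C6 and C5-C8 form, and a five-membered ring closes. C8-C6 drops to a single bond, and N2-C5 drops from a triple to a double bond.

How high should the barrier be? The forecaster reasoned that the oxygen on C6 would push electron density onto C8, and that C5 would be the electrophilic end of the dipole. It expected the two methyl groups on C8 and a weakly activated alkene to keep the barrier from being very low. The forecaster judged the dipole to be intrinsically reactive, with a weak sulfur-nitrogen linkage.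

What should the step release? The forecaster reasoned that two pi bonds would be traded for two sigma bonds. The forecaster expected a strongly exothermic step, since a high-energy dipole would become a comparatively ordinary ring.

For the energies that answer these questions, unless something else is named, an energy here is an electronic energy at ωB97M-V/def2-TZVP on geometries from B3LYP-D3(BJ)/def2-SVP in the gas phase, and a barrier is counted from the separated molecules. The calculation finds a barrier of 11.3 kcal/mol in electronic energy above the separated molecules at ωB97M-V/def2-TZVP//B3LYP-D3(BJ)/def2-SVP in the gas phase. The blind forecast of 13.0 kcal/mol for the barrier in electronic energy above the separated molecules at ωB97M-V/def2-TZVP//B3LYP-D3(BJ)/def2-SVP in the gas phase came out 1.7 kcal/mol too high, which counts as a hit.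

Which barrier belongs to which kind of energy? With zero-point energy included, the saddle point stands at a barrier of 12.5 kcal/mol in electronic energy with zero-point energy above the separated molecules at ωB97M-V/def2-TZVP//B3LYP-D3(BJ)/def2-SVP in the gas phase. The enthalpy of activation is the heat content of the transition state minus that of the starting molecules, with vibrational and thermal energy counted in. Here the step shows a barrier of 11.7 kcal/mol in enthalpy above the separated molecules at ωB97M-V/def2-TZVP//B3LYP-D3(BJ)/def2-SVP in the gas phase. The harmonic treatment of free energy yields a barrier of 24.0 kcal/mol in free energy (harmonic, 1 atm) above the separated molecules at ωB97M-V/def2-TZVP//B3LYP-D3(BJ)/def2-SVP in the gas phase. Handling the low modes after Grimme yields a barrier of 24.4 kcal/mol in free energy (low modes after Grimme, 1 atm) above the separated molecules at ωB97M-V/def2-TZVP//B3LYP-D3(BJ)/def2-SVP in the gas phase. A change of standard state then leaves a barrier of 22.5 kcal/mol in free energy (low modes after Grimme, 1 M) above the separated molecules at ωB97M-V/def2-TZVP//B3LYP-D3(BJ)/def2-SVP in the gas phase.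

Where does the count begin? The two partners also form a complex, and that complex serves as a second zero. From there the same saddle point has a barrier of 16.3 kcal/mol in electronic energy above the complex of the two partners at ωB97M-V/def2-TZVP//B3LYP-D3(BJ)/def2-SVP in the gas phase. The level that supplied the geometries keeps a count of its own. Counted from the complex of the two partners the barrier in electronic energy at B3LYP-D3(BJ)/def2-SVP in the gas phase is 6.8 kcal/mol higher than counted from the separated molecules. Keep basis-set superposition in mind: with a double-zeta basis, partners that sit close use each other's basis functions, so the complex and the saddle point both come out a few kcal/mol too low relative to the separated molecules.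

Where does the step lead? The step has a reaction energy of -52.9 kcal/mol in electronic energy between the separate, relaxed molecules of the two sides at ωB97M-V/def2-TZVP//B3LYP-D3(BJ)/def2-SVP in the gas phase. The blind forecast of -50.0 kcal/mol for the reaction energy in electronic energy between the separate, relaxed molecules of the two sides at ωB97M-V/def2-TZVP//B3LYP-D3(BJ)/def2-SVP in the gas phase came out 2.9 kcal/mol too high. The path shows a reaction energy of -47.9 kcal/mol in electronic energy between the minima at the two ends of the path at ωB97M-V/def2-TZVP//B3LYP-D3(BJ)/def2-SVP in the gas phase. The geometry level shows a reaction energy of -37.3 kcal/mol in electronic energy between the minima at the two ends of the path at B3LYP-D3(BJ)/def2-SVP in the gas phase.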